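`O=C(C(F)(F)F)[C:3]1=[CH:4][C:9](=[O:7])[C:10](=[O:5])[O:8]1`

O8-C10 and C10-C9 are the two bonds to look for in this reaction: `O=C(C(F)(F)F)[C:3]1=[CH:4][C:9](=[O:7])[C:10](=[O:5])[O:8]1>>O=C(C(F)(F)F)[C:3]([CH:4]=[C:9]=[O:7])=[O:8].[C-:10]#[O+:5]`. The step drawn here, read from left to right, is a loss of carbon monoxide from a furan-2,3-dione to an alpha-oxoketene.

Start on the left. What is the reactant? `[O:7]=[C:9]1[CH:4]=[C:3](C(=O)C(F)(F)F)[O:8][C:10]1=[O:5]` is a five-membered ring, and you can walk round it atom by atom: C3, C4, C9, C10, O8, and back to C3. C3 and C4 share the ring's carbon-carbon double bond. C9 carries O7 as a ketone oxygen, and C10 carries O5 as a carbonyl oxygen. O8 is the ring oxygen, joined to C3 on one side and to C10 on the other. Now look at C10: its three neighbours are O5, O8 and C9, and it is the one ring carbon that both breaking bonds touch.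

Which bonds go? O8-C10 breaks. C10-C9 breaks. That cuts C10 out of the ring with O5 still attached, and you are left with two molecules, `[O:7]=[C:9]=[CH:4][C:3](=[O:8])C(=O)C(F)(F)F` and `[C-:10]#[O+:5]`. Does anything form? No new bond joins two atoms that were apart. The remaining changes are changes of order in bonds that are already there. O8-C3 rises to a double bond, and O8 becomes a carbonyl oxygen on C3. C4-C3 drops to a single bond. C9-C4 rises to a double bond, and C9 now stands in the ketene unit of the open chain, drawn with double bonds to both C4 and O7. C10-O5 rises to a triple bond. As drawn, the reactant carries no formal charges, while the small product has a negative one on C10 and a positive one on O5.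

What do the reacting atoms bear? C3 bears a carbonyl group outside the ring, and that carbonyl carbon bears the trifluoromethyl group, whose carbon stands two bonds from C3. C4 bears a single hydrogen. C9 and C10 bear only their oxygens and their ring neighbours. In the open chain, that same carbonyl group stands directly beside the carbonyl group at C3, and C4 with its hydrogen links C3 to C9.

Energies are electronic, at B3LYP-D3(BJ)/def2-SVP in the gas phase, counted from the minimum at the reactant end of the path; how far a bond has come means the share made of its change in Wiberg bond order between the path's two ends. This step's barrier is 23.6 kcal/mol and its reaction energy +12.9 kcal/mol. At the saddle point O8-C10 measures 2.09 Å (bond order 0.23) and C10-C9 measures 1.98 Å (bond order 0.43). At the saddle point the two breaking bonds have come 64% of their way on the mean; its class, 158 steps computed alike, has a median of 69%, with eight of ten from 65% to 74%: this step lies at the lower edge of that span, within a point of its end. Of these steps the half with a reaction energy of +18.8 kcal/mol or under has its saddle points at a median of 67%, the other half at 72%: in this class the bonds have come less far at the saddle points of the less uphill steps; this step is of the less uphill half. The 87 classes computed alike, cut in three by their median reaction energies: in the most downhill third (-107.9 kcal/mol to -31.5 kcal/mol) the classes' saddle points lie at a median of 27%, in the middle third at 39%, in the third at the uphill end (-9.5 kcal/mol to +39.7 kcal/mol) at 51%; this step's class, at +18.8 kcal/mol, is of the last third; for related steps textbooks know this direction, the more downhill the earlier the saddle point, as the Hammond postulate. Over the steps of this step's class the bond in O8-C10's place is the further along at the saddle point in 78 of every 100, the one in C10-C9's place in 0; in 22 the two are level or no call can be made; in this step O8-C10 is the further along. On a next step of this step's class allow for 5 points to either side of the class's median: eight of ten or more of its steps lie within that; less far the less uphill that next step is.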